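`CC[C@H:3](C(C)C)[C:8](=O)[CH:1]=[N+:4]=[N-:9]`

Start with what sits around the reacting atoms. C3 is a stereocentre: it carries an ethyl group, an isopropyl group and one hydrogen, and its fourth bond goes to the carbonyl carbon C8. On the other side of C8 stands C1, a carbon with one hydrogen and the diazo group. In that group N4 is bonded to C1 and bears the formal plus charge, and N9 is the end atom with the formal minus charge. So C8 has three neighbours: the oxygen, C3 and C1. On the left C1 and C3 have no bond between them; they are joined only through C8. The step as drawn is `CC[C@H:3](C(C)C)[C:8](=O)[CH:1]=[N+:4]=[N-:9]>>CC[C@H:3](C(C)C)[CH:1]=[C:8]=O.[N:4]#[N:9]`.

As drawn, from left to right, this step is a Wolff rearrangement.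

Compare the two sides atom by atom. On the right C3 is bonded to C1 and has lost its link to C8, so C3-C1 forms and C3-C8 breaks. C1-N4 breaks too, and N4 and N9 leave as a molecule of nitrogen, with N4-N9 rising from a double to a triple bond. C8 keeps its oxygen, and C8-C1 rises to a double bond. On the right C1 has one hydrogen, C3 and C8 as its neighbours. The ethyl group, the isopropyl group and the hydrogen stay on C3.

The two sides of the arrow are all that the drawing gives, and a synthetic chemist wants a few plain things about the path between them. How high is the climb? Where along the path does the transition state lie? Do the bonds at C1 and C3 change together, or one after the other? Is there a stopping place on the way?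

The level is B3LYP-D3(BJ)/def2-SVP in the gas phase and the energies are given in electronic energy, unless something else is named; a barrier is counted from the minimum at the reactant end of the path. For the bonds, bond orders are Wiberg bond orders in the IAO basis.

The atoms to watch are C3, C8, C1 and N4. Take their distances on the way up. In the calculation, at 26% of the stretch of the path in which the bonds change the electronic energy at B3LYP-D3(BJ)/def2-SVP in the gas phase is 41.0 kcal/mol above the minimum at the reactant end of the path, with C3-C1 at 2.31 Å (bond order 0.11), C3-C8 at 1.58 Å (0.82), C1-N4 at 1.95 Å (0.41).

Where is the top of the climb relative to that point? The transition state comes at 33% of the stretch of the path in which the bonds change. Judged by how far the bond changes have come, the transition state is early. The calculation puts the climb at a barrier in electronic energy above the minimum at the reactant end of the path at B3LYP-D3(BJ)/def2-SVP in the gas phase that comes to 41.7 kcal/mol. Beside it stands a barrier in electronic energy above the minimum at the reactant end of the path at ωB97M-V/def2-TZVP//B3LYP-D3(BJ)/def2-SVP in the gas phase that comes to 33.6 kcal/mol.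

At the saddle itself, how do the bonds compare? At the transition state, C3-C1 is less advanced than C1-N4, and at the transition state, C1-N4 is further along than C3-C8.

Now the sequence along the whole stretch. Along the path C1-N4 changes before C3-C1, and along the path C1-N4 changes before C3-C8. As places on the path, C1-N4 is half changed at 17% of the stretch of the path in which the bonds change, C3-C8 is half changed at 58% of that stretch, and C3-C1 is half changed at 63% of that stretch.

What about a stopping place? The path has a single stage.

Next look at C3, the carbon that moves, and its two partners C8 and C1. In the computed path, at 99% of the stretch of the path in which the bonds change the electronic energy at B3LYP-D3(BJ)/def2-SVP in the gas phase is 1.5 kcal/mol below the minimum at the reactant end of the path, with C3-C1 at 1.57 Å (bond order 0.89), C3-C8 at 2.17 Å (0.08), C1-N4 at 2.98 Å (0.00). By the calculation, the point at 99% of that stretch is not the path's end: its energy stands 20.7 kcal/mol above the minimum at the product end of the path. The calculation gives a reaction energy in electronic energy between the minima at the two ends of the path at B3LYP-D3(BJ)/def2-SVP in the gas phase that comes to -22.2 kcal/mol. B3LYP-D3(BJ)/def2-SVP puts this step's reaction energy too high: on the same geometries ωB97M-V/def2-TZVP gives -32.2 kcal/mol.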